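`CC(C)(C)[N:7]=[N+:5]=[N-:4].COC[CH:3]=[CH2:8]>>COC[C@H:3]1[N:7](C(C)(C)C)[N:5]=[N:4][CH2:8]1`

`C[Si](C)(C)[N:7]=[N+:5]=[N-:4].COC[CH:3]=[CH2:8]>>COC[C@H:3]1[N:7]([Si](C)(C)C)[N:5]=[N:4][CH2:8]1`

The pair shown is made of two reactions of a single class: from left to right as drawn, a 1,3-dipolar cycloaddition of an azide to an alkene each time.

One thing separates the two drawings: the group on N7, a tert-butyl group joined through carbon in the tert-butyl member and a trimethylsilyl group joined through silicon in the trimethylsilyl member. On the left-hand side of each reaction stand two separate molecules. One is the azide, a chain of three nitrogens, N7, N5 and N4, with the group on N7, a positive charge drawn on N5 and a negative charge drawn on N4. The other, in both members, is the alkene, with a C3-C8 double bond, a methylene end at C8 and a methoxymethyl group on C3. On the right-hand side of each stands one molecule, a five-membered ring of C3, N7, N5, N4 and C8. Two bonds are new there: N7-C3 forms and N4-C8 forms. No pair of atoms loses its bond outright: C3-C8 drops to a single bond, and N7-N5 drops to a single bond. The charges drawn on N5 and N4 are gone. The changed group stands directly on N7, an atom whose bonds change: on the left it is on the end nitrogen of the azide, and on the right on the ring nitrogen between N5 and C3.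

One definition serves both members: right-hand side less left-hand side, taken between the separate, relaxed molecules of the two sides; which member has the lower, that is the more negative, reaction energy is said only for differences above 1.0 kcal/mol; structures are not part of the comparison: reactants and products are those optimised at B3LYP-D3(BJ)/def2-SVP for both levels; only the level changes; the reaction energies stay electronic and in the gas phase. At M06-2X/def2-TZVP the reaction energy of the tert-butyl member is -26.2 kcal/mol and that of the trimethylsilyl member -24.1 kcal/mol: a difference of 2.1 kcal/mol, and the tert-butyl member lies lower. The tert-butyl member's reaction energy at ωB97M-V/def2-TZVP amounts to -29.5 kcal/mol, the trimethylsilyl member's to -27.4 kcal/mol; the tert-butyl member's reaction energy is the lower of the two, by 2.1 kcal/mol. On paper, the trimethylsilyl member's reaction forwards and the tert-butyl member's backwards add up to an exchange, whose energy is the trimethylsilyl member's reaction energy less the tert-butyl member's. Between M06-2X/def2-TZVP and ωB97M-V/def2-TZVP the shifts in reaction energy are -3.3 kcal/mol for the tert-butyl member, -3.3 kcal/mol for the trimethylsilyl member; the difference is +2.1 kcal/mol both times: unchanged to the tenth. For this class the count runs over 490 pairs, which draw on 505 reactions: the median shift of a reaction energy is 3.4 kcal/mol in size, the median change of a difference 0.2 kcal/mol; eight in ten differences change by 0.4 kcal/mol or less; a lower member can be named at M06-2X/def2-TZVP in 333 pairs: at ωB97M-V/def2-TZVP the same member is lower in 317, the other in none, and the call is too close in 16; that count includes this pair. For one more pair from the class, no correction is applied: the difference at M06-2X/def2-TZVP is taken over at ωB97M-V/def2-TZVP, and eight times out of ten that misses by 0.4 kcal/mol or less; the ranking is kept in 317 of 333 ranked pairs; for a single reaction energy the median shift is 3.4 kcal/mol, two times the difference's 0.2 kcal/mol or more; what is measured is the change of level, not the error of either level. The rule holds exactly here: the difference is the same to the tenth at both settings; the tert-butyl member stays the lower member, at M06-2X/def2-TZVP and at ωB97M-V/def2-TZVP.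

How often such an estimate holds was counted on some computed cases of the class; for further cases it may hold less often.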